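`C[Si](C)(C)O[C:4]1=[CH:3][C:9](=O)[CH2:7]1`

What has to happen at C9-C7, C9-C3, C4-C7 and C3-C4 in the step `C[Si](C)(C)O[C:4]1=[CH:3][C:9](=O)[CH2:7]1>>C[Si](C)(C)O[C:4]([CH:3]=[C:9]=O)=[CH2:7]`? The step drawn here, read from left to right, is an electrocyclic ring opening of a cyclobutenone to a vinylketene.

C9-C7, the ring bond between the carbonyl carbon and the methylene carbon, breaks. The reactant is a four-membered carbon ring that holds one ketone and one double bond between two carbons. In that ring C9 is the carbonyl carbon, C3 and C4 are the two ends of the double bond, and C7 is the methylene carbon. The product is an open chain that runs C7, C4, C3, C9 and ends in the carbonyl oxygen, with C7 as its methylene end. No pair of atoms that stands apart on the reactant side is bonded on the product side. C9-C3 rises to a double bond, which leaves C9 as the central carbon of a ketene unit, doubly bonded to C3 and to its oxygen. C4-C7 rises to a double bond, and C3-C4 drops to a single bond. C4 bears a trimethylsilyloxy group through its oxygen, C3 bears one hydrogen, and C7 bears two.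

Everything here is at B3LYP-D3(BJ)/def2-SVP in the gas phase, the geometries and harmonic frequencies too; in this class one molecule becomes another; both reaction energies are taken between the reactant and the product, each at its lowest located minimum, the reactant side's energy being taken off the product side's. The electronic reaction energy of this step, 0.6 kcal/mol, becomes -0.7 kcal/mol with zero-point energy: the correction amounts to -1.3 kcal/mol. Every vibration keeps some energy even at absolute zero, its zero-point energy; as many molecules leave as entered, and what changes is how stiff the vibrations are. Whatever the class, over 14,077 computed steps in which one molecule becomes another, the largest with 26 non-hydrogen atoms, around a median of 0.0 kcal/mol, four in five of the corrections lie from -0.9 kcal/mol to +1.8 kcal/mol; without a class to go by, the estimate is the electronic reaction energy itself, give or take 1.8 kcal/mol. Narrowed to this class (919 counted steps) the median correction is -1.0 kcal/mol and four in five fall between -1.3 kcal/mol and -0.6 kcal/mol; this step's own correction lies at the lower end of that range. With the class known, take 1.0 kcal/mol off a further step's electronic reaction energy to get the one with zero-point energy, with a margin of 0.4 kcal/mol, that range's farthest reach from its median; neither margin says how accurate a reaction energy is at this level: each measures the spread of the correction. This step by the coarser rule: 0.6 kcal/mol unchanged, against -0.7 kcal/mol from the calculation, a gap of 1.3 kcal/mol, inside that rule's margin of 1.8 kcal/mol. The class's rule, worked likewise: 0.6 kcal/mol less 1.0 kcal/mol gives -0.4 kcal/mol, 0.3 kcal/mol from the computed -0.7 kcal/mol, inside the class's margin of 0.4 kcal/mol; the nearer estimate is the class's.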